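We put the step on the board: `c1(=O)c2c(n([C@H]3O[C@@H:5]([C@H]([C@@H]3OC(=O)C)OC(C)=O)COC(=O)C)c(=O)[nH]1)no[n+]2[O-].C1(=O)c2c(C(=O)[N:7]1[O:9])cccc2>>O=C(C)O[C@@H]1[C:5](O[C@@H]([C@H]1OC(C)=O)n1c2c([n+]([O-])on2)c(=O)[nH]c1=O)COC(=O)C.c12ccccc2C(=O)[N:7]([OH:9])C1=O`. At first sight the forecaster pictured an electrophilic oxygen radical on the phthalimide oxyl reaching for H5 on C5. The forecaster was given the structures, the changing bonds, the method and the questions, and no number. Let us follow its reasoning slowly.

The radical left at C5 should be tertiary. Lone-pair donation from the adjacent ring oxygen should stabilise it, and the forecaster reasoned that the C5-H5 bond would be weaker than an ordinary carbon-hydrogen bond. Against that, the acetoxy groups on the ring and on the side arm should pull electron density from C5, and so should the fused heterocycle. The forecaster argued that the sugar could then carry less positive charge at the transition state. It concluded that an electrophilic oxyl would get less polar help at this hydrogen. The new oxygen-hydrogen bond of the hydroxy imide should be relatively weak for its kind, and the forecaster expected a step slightly uphill. The forecaster assumed that tightening the two partners into a linear arrangement would cost a little. It judged that the deactivating substituents would add to the barrier as well. For a slightly uphill step the forecaster expected a slightly late transition state. C5-H5 should be stretched there, and H5-O9 should be well along toward the new bond.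

Back at the board, we turn to what the calculation has to say. In kind, the step is a hydrogen atom transfer to the phthalimide N-oxyl radical. The origin of the energies and coordinates is a neural network potential, OrbMol v2. The potential was trained to match ωB97M-V/def2-TZVPD. A small network taught on like steps at the potential's target DFT level corrected the electronic energies. For all that comes next, values are gas-phase free energy (low modes treated after Grimme, 1 atm and 298 K), counted from the complex of the two partners.

How high is the step? For this hydrogen transfer we have a barrier that comes to 19.7 kcal/mol. The blind guess of 15.0 kcal/mol for the barrier was 4.7 kcal/mol too low. For the step as a whole we note a 7.8 kcal/mol reaction energy between the minima at either end, the products staying together as one complex. Just one starting arrangement and conformer of the partners was followed.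

Now the lengths, beginning on the carbon side. The breaking bond shows a C5-H5 distance of 1.09 Å at the path's reactant end and C5-H5 at 1.32 Å at the saddle point. The guess of 1.31 Å for C5-H5 ended up 0.01 Å too short. In the oxyl partner we read N7-O9 at 1.25 Å at the reactant end of the path, N7-O9 at 1.33 Å in the transition structure and N7-O9 at 1.36 Å at the path's product end.

That leaves the hydrogen on its new partner. The oxygen side gives H5-O9 measuring 0.98 Å at the path's product end and H5-O9 at 1.23 Å at the saddle. The guess of 1.21 Å for H5-O9 was 0.02 Å too short. The drawing leaves out a hydrogen bond from the former H5 to an ester oxygen (two bonds from C5), present at the end. Thermal terms were taken from the uncorrected potential.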